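`CC(=O)/[CH:9]=[N+:6](/C)[O-:3].CNC(=O)[CH:7]=[CH2:8]`

We have two bonds to make here, C9-C8 and O3-C7, in this reaction: `CC(=O)/[CH:9]=[N+:6](/C)[O-:3].CNC(=O)[CH:7]=[CH2:8]>>CNC(=O)[C@@H:7]1[O:3][N:6](C)[C@H:9](C(C)=O)[CH2:8]1`. As drawn, from left to right, this step is a 1,3-dipolar cycloaddition of a nitrone to an alkene.

Let us read the drawing slowly. C9 carries the acetyl group and a double bond to N6, and N6 carries a methyl group and O3, which bears the negative charge. C7 carries the methylcarbamoyl group and a double bond to C8. Nothing has to come apart outright. C9-N6 drops to a single bond, and C8-C7 drops to a single bond. In the drawn product, C9, C8, C7, O3 and N6 stand in a ring of five atoms.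

The calculation locates the saddle point and the minima on both sides at B3LYP-D3(BJ)/def2-SVP. The transition state is exo, and at the saddle point the reacting atoms form a ring of five atoms. Every other level on our board is a single point on those geometries. How high is the barrier to this step? What does each further level make of the same saddle point? And how far from our starting number does each entry stand?

The setting, unless another is named: electronic energy, B3LYP-D3(BJ)/def2-SVP, the gas phase, with a barrier measured from the separated molecules. Our starting number is a barrier that comes to 3.6 kcal/mol in electronic energy above the separated molecules at B3LYP-D3(BJ)/def2-SVP in the gas phase. For the same two molecules we next write down a barrier that comes to 7.9 kcal/mol in electronic energy above the separated molecules at M06-2X/6-311+G(d,p)//B3LYP-D3(BJ)/def2-SVP in the gas phase. Over the same saddle point we then place a barrier that comes to 7.0 kcal/mol in electronic energy above the separated molecules at PBE0-D3(BJ)/def2-TZVP//B3LYP-D3(BJ)/def2-SVP in the gas phase. Our row on the board continues with a barrier that comes to 5.7 kcal/mol in electronic energy above the separated molecules at ωB97X-D/def2-SVP//B3LYP-D3(BJ)/def2-SVP in the gas phase. Keeping that name and changing the basis set, we arrive at a barrier that comes to 11.0 kcal/mol in electronic energy above the separated molecules at ωB97X-D/def2-TZVP//B3LYP-D3(BJ)/def2-SVP in the gas phase.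

Now the far end of the path, the drawn product against the two starting molecules. Our starting entry here is a reaction energy that comes to -30.7 kcal/mol in electronic energy between the separate, relaxed molecules of the two sides at B3LYP-D3(BJ)/def2-SVP in the gas phase. For the same two sides we write down a reaction energy that comes to -36.1 kcal/mol in electronic energy between the separate, relaxed molecules of the two sides at M06-2X/6-311+G(d,p)//B3LYP-D3(BJ)/def2-SVP in the gas phase. The next entry is a reaction energy that comes to -32.3 kcal/mol in electronic energy between the separate, relaxed molecules of the two sides at PBE0-D3(BJ)/def2-TZVP//B3LYP-D3(BJ)/def2-SVP in the gas phase. Then comes a reaction energy that comes to -38.7 kcal/mol in electronic energy between the separate, relaxed molecules of the two sides at ωB97X-D/def2-SVP//B3LYP-D3(BJ)/def2-SVP in the gas phase. With the basis set changed once more, we have a reaction energy that comes to -31.6 kcal/mol in electronic energy between the separate, relaxed molecules of the two sides at ωB97X-D/def2-TZVP//B3LYP-D3(BJ)/def2-SVP in the gas phase.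

Now we set each barrier beside our starting number, in the same order. Set against B3LYP-D3(BJ)/def2-SVP, M06-2X/6-311+G(d,p)//B3LYP-D3(BJ)/def2-SVP raises the barrier, counted from the separated molecules, by 4.3 kcal/mol; both barriers are in electronic energy in the gas phase. Taking the next entry, set against B3LYP-D3(BJ)/def2-SVP, PBE0-D3(BJ)/def2-TZVP//B3LYP-D3(BJ)/def2-SVP raises the barrier, counted from the separated molecules, by 3.4 kcal/mol; both barriers are in electronic energy in the gas phase. On the same count, set against B3LYP-D3(BJ)/def2-SVP, ωB97X-D/def2-SVP//B3LYP-D3(BJ)/def2-SVP raises the barrier, counted from the separated molecules, by 2.1 kcal/mol; both barriers are in electronic energy in the gas phase. Finally, set against B3LYP-D3(BJ)/def2-SVP, ωB97X-D/def2-TZVP//B3LYP-D3(BJ)/def2-SVP raises the barrier, counted from the separated molecules, by 7.4 kcal/mol; both barriers are in electronic energy in the gas phase.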